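A: On seeing the structures the forecaster thought first of the silicon.

B: Show me the structures.

A: `CC(C)[C:5](=[O:1])/[CH:4]=[C:2](/C(F)(F)F)[O:6][SiH3:8]>>CC(C)/[C:5]([O:1][SiH3:8])=[CH:4]/[C:2](C(F)(F)F)=[O:6]`

B: How is the step classed?

A: The step drawn here, read from left to right, is a 1,5-shift of a silyl group between the two oxygens of a silyl enol ether of a 1,3-dicarbonyl compound.

B: What can be read off the drawing alone?

A: Si8 is bonded to O6 on the left and to O1 on the right. O1-Si8 forms and O6-Si8 breaks. C2-O6 rises to a double bond and O1-C5 drops to a single bond. C5-C4 rises to a double bond and C4-C2 drops to a single bond. The isopropyl group stands on C5 and the trifluoromethyl group on C2.

B: What did the forecaster make of silicon between two oxygens?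

A: The forecaster pictured silicon bonded to both oxygens at once. The forecaster reasoned that silicon would tolerate five-coordination well, and it expected both bonds to be stretched moderately.

B: What part did it give the substituents?

A: The forecaster argued that the trifluoromethyl group on C2 would drain electron density from O6 and ease its departure. It expected the isopropyl group on C5 to leave O1 the better nucleophile toward silicon. The forecaster thought that a carbonyl next to the trifluoromethyl group would be destabilised, and it concluded that the overall change would be close to thermoneutral.

B: Where would that put the transition state?

A: The forecaster inferred a central transition state from that. Silicon should stand almost equidistant from the two oxygens, with the new bond marginally longer than the breaking one.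

B: And the barrier?

A: The forecaster reasoned that no charge separation would be needed. It thought that silicon's room for the extra bond should keep the barrier down as well.

B: Now the calculation. Is there a transition state with silicon between the oxygens?

A: There is, with a single imaginary frequency of 245i cm-1. Along the path the bonds change in one stage.

B: Take the bond that breaks.

A: The path opens with O6-Si8 at 1.72 Å at the reactant end of the path. The optimised structure then has O6-Si8 at 1.91 Å at the transition state. The forecast of 1.87 Å for O6-Si8 was 0.04 Å too short, which counts as a hit.

B: And the bond that forms?

A: The same structure has O1-Si8 at 1.92 Å. The forecast of 1.90 Å for O1-Si8 was 0.02 Å too short, which counts as a hit. The path closes with O1-Si8 at 1.72 Å at the product end of the path.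

B: How far have the two bonds come?

A: By bond order is meant the Wiberg bond order in the IAO basis, by charge the IAO charge, at B3LYP-D3(BJ)/def2-SVP. The transition state carries a bond order of 0.46 for O1-Si8 at the transition state and a bond order of 0.46 for O6-Si8. O1-Si8 has made 59% of its change in bond order, and O6-Si8 has made 40% of its change in bond order. On average the two forming and breaking bonds stand at 50% of their change in bond order.

B: What does the motion across the transition state look like?

A: Of the stretching of the two forming and breaking bonds in the imaginary mode, O1-Si8 makes up 51%.

B: And the chain between the oxygens?

A: Along the carbon backbone the calculation has a bond order of 1.30 for C5-C4 at the transition state and a bond order of 1.41 for C4-C2. At the two carbon-oxygen bonds stand a bond order of 1.39 for C2-O6 and a bond order of 1.43 for O1-C5.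

B: So what is the look of this transition state?

A: On that question, the blind forecast that the transition state would be central holds: this is a central transition state.

B: How high is the climb?

A: The level is ωB97X-D/def2-TZVP//B3LYP-D3(BJ)/def2-SVP in the gas phase and the energies are given in free energy (harmonic, 1 M), unless something else is named; a barrier is counted from the reactant at its lowest located minimum. The step comes out with a barrier of 9.2 kcal/mol in free energy (harmonic, 1 M) above the reactant at its lowest located minimum at ωB97X-D/def2-TZVP//B3LYP-D3(BJ)/def2-SVP in the gas phase. The blind forecast of 18.0 kcal/mol for the barrier in free energy (harmonic, 1 M) above the reactant at its lowest located minimum at ωB97X-D/def2-TZVP//B3LYP-D3(BJ)/def2-SVP in the gas phase was 8.8 kcal/mol too high.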